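`C/[N+:2]([CH2-:9])=[CH:1]/[C:4](C)=O.FC(F)(F)[CH:3]=[CH2:7]>>C[N:2]1[CH2:9][CH2:7][C@H:3](C(F)(F)F)[C@H:1]1[C:4](C)=O`

`C/[N+:2]([CH2-:9])=[CH:1]/c1ccc(F)cc1.FC(F)(F)[CH:3]=[CH2:7]>>C[N:2]1[CH2:9][CH2:7][C@H:3](C(F)(F)F)[C@H:1]1c1ccc(F)cc1`

The pair shown is made of two reactions of a single class: from left to right as drawn, a 1,3-dipolar cycloaddition of an azomethine ylide to an alkene each time.

Both reactions use the same alkene, with C3 and C7 as its double-bonded carbons and a trifluoromethyl group on C3. Both also use the same kind of ylide: a methylene end, C9, on N2, which carries a methyl group and a double bond to C1. N2 has the positive formal charge and C9 the negative one. So each left-hand side is two separate molecules, and each right-hand side is one: a five-membered ring made of N2, C9, C7, C3 and C1.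

For the acetyl member and the 4-fluorophenyl member alike, the right-hand side has two bonds that the left-hand side lacks, C1-C3 and C9-C7, and these close the ring. C3-C7 drops to a single bond. The double bond from N2 to C1 is a single bond on the right, and the two formal charges are gone.

The one group that is changed stands on C1. The acetyl member has an acetyl group there, joined through its carbonyl carbon, C4. The 4-fluorophenyl member has a 4-fluorophenyl group there, joined through a ring carbon. On the left, this group sits directly on C1, an atom of the double bond to N2. On the right, it sits directly on C1 again, a ring carbon now bonded to both N2 and C3.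

Reactants and products keep the structures optimised at B3LYP-D3(BJ)/def2-SVP, at whichever level their energy is computed; what is compared throughout is the electronic reaction energy in the gas phase; a difference of 1.0 kcal/mol or less is too close to call; above that, the lower reaction energy is the more negative or less positive one; for both members the reaction energy is taken between the separate, relaxed molecules of the two sides, right-hand side less left-hand side.

Taken at B3LYP-D3(BJ)/def2-SVP, the reaction energy is -54.6 kcal/mol in the acetyl member's case and -70.4 kcal/mol in the 4-fluorophenyl member's, so that the 4-fluorophenyl member lies 15.8 kcal/mol lower.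

The acetyl member has a reaction energy of -45.7 kcal/mol at B3LYP-D3(BJ)/def2-TZVP, the 4-fluorophenyl member one of -61.6 kcal/mol: a difference of 15.9 kcal/mol, and the 4-fluorophenyl member lies lower.

The difference, the 4-fluorophenyl member's reaction energy less the acetyl member's, is what a formal exchange would cost or give: the 4-fluorophenyl member's reaction forwards together with the acetyl member's backwards.

Between B3LYP-D3(BJ)/def2-SVP and B3LYP-D3(BJ)/def2-TZVP the shifts in reaction energy are +8.9 kcal/mol for the acetyl member, +8.8 kcal/mol for the 4-fluorophenyl member; the difference reads -15.8 kcal/mol at B3LYP-D3(BJ)/def2-SVP and -15.9 kcal/mol at B3LYP-D3(BJ)/def2-TZVP and so changes by 0.1 kcal/mol.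

From 354 reactions of this class 381 pairs were formed and counted: signs aside, the median is 6.7 kcal/mol for a reaction energy's shift and 0.5 kcal/mol for a difference's change, and 1.1 kcal/mol bounds the change in eight pairs out of ten; 298 pairs can be ranked at B3LYP-D3(BJ)/def2-SVP, and at B3LYP-D3(BJ)/def2-TZVP the ranking is unchanged in 260, reversed in none and lost, as too close, in 38; this pair was itself counted.

For a pair of the class that was not counted, no correction is applied: the difference at B3LYP-D3(BJ)/def2-SVP is taken over at B3LYP-D3(BJ)/def2-TZVP, and eight times out of ten that misses by 1.1 kcal/mol or less; the lower member stays the lower in 260 of 298 pairs that can be ranked; the 0.5 kcal/mol of a difference compares with 6.7 kcal/mol for a reaction energy on its own: at least double; the accuracy of either level is not what these counts test.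

The rule, applied to this pair, misses by 0.1 kcal/mol, within the 1.1 kcal/mol allowed; at B3LYP-D3(BJ)/def2-SVP as at B3LYP-D3(BJ)/def2-TZVP, the lower reaction energy belongs to the 4-fluorophenyl member.

How often such an estimate holds was counted on some computed cases of the class; for further cases it may hold less often.

The reaction energies are better taken from ωB97M-V/def2-TZVP, which on the same geometries gives -59.3 kcal/mol for the acetyl member and -77.0 kcal/mol for the 4-fluorophenyl member.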